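Let us put the reactant on the board, `[H]/N=[CH:4]/[O:2][C:3](C)=O`, and read what sits where. C4 is the imine carbon: it carries a double bond to a nitrogen that has its own hydrogen, it carries H4, and it is bonded to O2. O2 is the bridge. On its other side stands C3, the carbon of an acetyl group, with a methyl group and a carbonyl oxygen. The products are `C[CH:3]=O` and `N=[C:4]=[O:2]`. So H4 has to leave C4 and arrive at C3, while the bridge opens on the acetyl side. In terms of bonds: C3-H4 forms, C4-H4 breaks and C3-O2 breaks. O2 stays with C4. The reacting atoms C4, O2, C3 and H4 close a ring of four atoms at the transition state.

What would one say from the drawing alone? The forecaster reasoned that H4 travels as a hydride, pushed by the nitrogen lone pair toward the acetyl carbon. It thought that a four-membered transfer coupled to the rupture of a carbon-oxygen single bond should be costly, and that the stability of the cumulated product should ease it somewhat. For the sequence, the forecaster expected the hydrogen delivery to come ahead of the opening of the bridge, with C3 taking on tetrahedral character. The transition state should then sit midway, with the hydrogen shared between the two carbons. The forecaster concluded that the descent would run as a second stage in which the bridge finishes opening.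

Now we walk the path. Two conventions before any number goes up. For the energies, barriers are counted from the minimum at the reactant end of the path; unless something else is named they are given in electronic energy, in the gas phase, at B3LYP-D3(BJ)/def2-SVP. For the bonds, by bond order is meant the Wiberg bond order in the IAO basis, by charge the IAO charge.

We start at the reactant end and look at the three bonds of the ring: at 1% of the stretch of the path in which the bonds change the electronic energy at B3LYP-D3(BJ)/def2-SVP in the gas phase is 18.7 kcal/mol above the minimum at the reactant end of the path, with C3-H4 at 2.11 Å (bond order 0.01), C4-H4 at 1.11 Å (0.91), C3-O2 at 1.45 Å (0.86).

The next thing to ask is how high the top is. For the climb the calculation gives a barrier in electronic energy above the minimum at the reactant end of the path at B3LYP-D3(BJ)/def2-SVP in the gas phase that comes to 60.7 kcal/mol. On the same geometries we also have a barrier in electronic energy above the minimum at the reactant end of the path at ωB97M-V/def2-TZVP//B3LYP-D3(BJ)/def2-SVP in the gas phase that comes to 65.1 kcal/mol. On the height, then: the blind forecast of 44.0 kcal/mol for the barrier in electronic energy above the minimum at the reactant end of the path at B3LYP-D3(BJ)/def2-SVP in the gas phase came out 16.7 kcal/mol too low.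

Where along the way does that top stand? The transition state lies at 62% of the stretch of the path in which the bonds change. The blind forecast that the transition state would be central holds: judged by how far the bond changes have come, the transition state is central.

Which of the bonds moves when? We ask about the bridge and the new bond to hydrogen, and find that along the path C3-H4 lags behind C3-O2. So the forecast that the hydrogen would be delivered to C3 ahead of the opening of the bridge does not hold. As for the old bond to hydrogen against the bridge, the blind forecast that C4-H4 would change before C3-O2 along the path stays open: the calculation does not settle it.

Does the path pause anywhere on the way down? Regarding its shape, the forecast that the path would run in two stages does not hold: the path has a single stage.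

What remains is the product end, where we look again at the same three distances around H4 and O2: at 100% of the stretch of the path in which the bonds change the electronic energy at B3LYP-D3(BJ)/def2-SVP in the gas phase is 27.8 kcal/mol above the minimum at the reactant end of the path, with C3-H4 at 1.13 Å (bond order 0.86), C4-H4 at 2.01 Å (0.03), C3-O2 at 2.16 Å (0.07).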